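Across this triple bond, which new bond gets going first, the one to boron or the one to chlorine?

The reaction as drawn is `CC[C:8]#[C:6]CC.C[B:9](C)[Cl:3]>>CC/[C:8](=[C:6](\CC)[Cl:3])[B:9](C)C`. The step drawn here, read from left to right, is a haloboration of an alkyne, boron and the halogen adding to one side over four centres. To name the players, partner A is `CC[C:8]#[C:6]CC`, which bears C6 and C8, and partner B is `C[B:9](C)[Cl:3]`, which bears Cl3 and B9.

Start with what the drawing tells us. The alkyne carries one ethyl group on each of C6 and C8, so its two ends look alike. Boron carries two methyl groups and one chlorine, and it keeps both methyl groups throughout. Two bonds form and one breaks: C8-B9 forms, C6-Cl3 forms, and B9-Cl3 breaks. The triple bond between C6 and C8 becomes a double bond. Chlorine has to travel from boron to C6 while boron takes hold of C8. So what does the structure look like at the top of the path, and how do the three bonds stand there?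

The optimised structure has lengths of 1.69 Å for C8-B9 and 2.46 Å for C6-Cl3 and 2.03 Å for B9-Cl3 at the transition state. For scale, the path starts with B9-Cl3 at 1.80 Å at the reactant end of the path. It finishes with C8-B9 at 1.59 Å at the product end of the path and C6-Cl3 at 1.81 Å.

Bond orders are Wiberg bond orders in the IAO basis. How far has each bond come on that count? C8-B9 stands at 72% of its change in bond order at the transition state, while C6-Cl3 stands at 25% of its change in bond order. Meanwhile, B9-Cl3 stands at 44% of its change in bond order. That settles the opening question: along the path C8-B9 changes before C6-Cl3, and along the path B9-Cl3 lags behind C8-B9. Is there an intermediate on the way? The path has a single stage. And where does the saddle point lie between the two ends? This is a central transition state.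

How high is the climb? Unless the sentence names something else, read every energy as electronic energy at B3LYP-D3(BJ)/def2-SVP in the gas phase and every barrier as measured from the complex of the two partners. The calculation arrives at a barrier that comes to 16.9 kcal/mol above the complex of the two partners, in electronic energy at B3LYP-D3(BJ)/def2-SVP in the gas phase.

What does it take to bend each partner into shape? The electronic distortion energy of partner B at B3LYP-D3(BJ)/def2-SVP in the gas phase, 29.5 kcal/mol, is larger than that of partner A, 20.3 kcal/mol. Against that stands an electronic interaction energy of -40.0 kcal/mol between the two distorted partners at the transition state at B3LYP-D3(BJ)/def2-SVP in the gas phase.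

Which orbital pair lies closer in energy, the filled level of partner A with the empty level of partner B, or the reverse? The gap from the HOMO of partner B to the LUMO of partner A, 9.0 eV, is larger than the gap from the HOMO of partner A to the LUMO of partner B, 6.1 eV.

And where does the step end? It closes with a 0.1 kcal/mol reaction energy between the minima at the two ends of the path, in electronic energy at B3LYP-D3(BJ)/def2-SVP in the gas phase.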